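Which bonds have to be made, and between which labelled atoms, in `c1ccc([N+:4](=[CH2:9])[O-:3])cc1.NC(=O)[CH:7]=[CH2:8]>>NC(=O)[C@H:7]1[CH2:9][N:4](c2ccccc2)[O:3][CH2:8]1`? C9-C7 forms and O3-C8 forms, and no atom leaves either molecule.

The step drawn here, read from left to right, is a 1,3-dipolar cycloaddition of a nitrone to an alkene.

What are the two molecules on the left? The nitrone carries a phenyl ring on N4, which is bonded to O3 and doubly bonded to C9. N4 has a formal positive charge, O3 has a formal negative charge, and C9 is a methylene end. The alkene is acrylamide: C7 bears one hydrogen and the carbamoyl group, and C8 is a methylene end.

What becomes of the two double bonds? C9-N4 drops to a single bond. C7-C8 drops to a single bond. No bond is gone outright.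

What stands on the right? The product is one neutral molecule with a saturated ring of five atoms, running C7, C9, N4, O3, C8 and back to C7. The formal charges on N4 and O3 are gone. C9 and C8 are ring methylene groups, each with two hydrogens. C7 bears the carbamoyl group and one hydrogen, and it is a stereocentre, drawn with one configuration.

Both levels are run on one set of geometries, from B3LYP-D3(BJ)/def2-SVP; by reaction energy is meant the difference between the separate, relaxed molecules of the two sides; the energies are electronic, in the gas phase. This step's reaction energy reads -38.2 kcal/mol at M06-2X/def2-TZVP and -38.8 kcal/mol at ωB97M-V/def2-TZVP: a shift of -0.6 kcal/mol. Over 482 counted steps of this class, the shift has a median of -1.6 kcal/mol, eight of ten from -2.5 kcal/mol to -0.8 kcal/mol; this step is among those counted and lies over that span. For a further step in this class, take 1.6 kcal/mol off the value at M06-2X/def2-TZVP, and the result estimates its reaction energy at ωB97M-V/def2-TZVP, allowing 0.9 kcal/mol, that span's farthest reach from its median; the margin tells how well the one level can stand in for the other in this class, not how accurate either is. On this step: -38.2 kcal/mol less 1.6 kcal/mol gives -39.8 kcal/mol; the calculation at ωB97M-V/def2-TZVP has -38.8 kcal/mol, 1.0 kcal/mol away, outside the margin.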